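The diene `C/[CH:9]=[CH:1]/[CH:7]=[CH:2]/Cl` carries a methyl group on the terminus C9 and a chlorine on the terminus C2; C1 and C7 are the inner carbons, each with a hydrogen only. The alkyne `N#C[C:6]#[CH:5]` is unsymmetrical as well: C6 bears the cyano group, and C5 is the terminal carbon with its hydrogen. Each diene terminus can bond to either alkyne carbon, so two six-membered ring products can be drawn.

On path 2 the bonds C9-C6 and C2-C5 form, which gives `C[C@@H:9]1[CH:1]=[CH:7][C@H:2](Cl)[CH:5]=[C:6]1C#N`, with the methyl-bearing carbon next to the cyano-bearing carbon. On path 1 the bonds C9-C5 and C2-C6 form, which gives `C[C@@H:9]1[CH:1]=[CH:7][C@H:2](Cl)[C:6](C#N)=[CH:5]1`, where the chlorine-bearing carbon is the neighbour of the cyano-bearing carbon. The rest of the reorganisation is common to the two paths. C9-C1 and C7-C2 each drop to a single bond, C1-C7 rises to a double bond, and the triple bond between C5 and C6 is drawn as a double bond in the product. In both cases the reacting atoms form a ring of six atoms at the transition state. What separates the paths is only the pairing of the termini.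

From the structures alone, the forecaster reasoned that the cyano group would draw electron density toward itself and leave C5 as the electrophilic end of the alkyne. That end was expected to seek whichever diene terminus is richer in electrons. The forecaster argued that the methyl group on C9 would push density across the diene to C2. The chlorine on C2 should act in the opposite sense through its lone pairs, but the forecaster judged that its inductive pull would make it the weaker director of the two. C2 would then pair with C5, and C9 with C6. The forecaster expected that path 2 would have the lower barrier. Because the two substituents were thought to cancel in part, the gap between the paths should be small.

For the energies, barriers are counted from the separated molecules; unless something else is named they are given in electronic energy, in the gas phase, at ωB97M-V/def2-TZVP//B3LYP-D3(BJ)/def2-SVP. On the order of the two barriers, the blind forecast that path 2 would have the lower barrier holds: the barrier in electronic energy above the separated molecules at ωB97M-V/def2-TZVP//B3LYP-D3(BJ)/def2-SVP in the gas phase on path 2, 18.7 kcal/mol, is lower than that on path 1, 20.3 kcal/mol. In the direct difference, the barrier in electronic energy above the separated molecules at ωB97M-V/def2-TZVP//B3LYP-D3(BJ)/def2-SVP in the gas phase of path 1 lies 1.6 kcal/mol above that of path 2, and path 2 is favoured over path 1, of the paths computed. The blind forecast of 1.5 kcal/mol for the gap by which path 2 would lie below the other, both barriers taken in electronic energy above the separated molecules at ωB97M-V/def2-TZVP//B3LYP-D3(BJ)/def2-SVP in the gas phase, came out 0.1 kcal/mol too small, which counts as a hit.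

The next question is what the two transition states look like. For this purpose the charges are IAO charges and the bond orders are of Wiberg's kind, in the IAO basis, at B3LYP-D3(BJ)/def2-SVP. In their place along the reaction, the transition state is early in both paths. Within each saddle point the two new bonds can be set against one another: at the transition state of path 2, C9-C6 is less advanced than C2-C5, and at the transition state of path 1, C2-C6 is less advanced than C9-C5. Several further descriptors were compared, and the two paths are about the same in the mean share of their change in bond order that the two forming bonds have made, the charge on C2 and the synchronicity, all at the transition state. The methyl-bearing terminus is one place where the charges of the two saddle points can be told apart: the charge on C9 at the transition state of path 2, -0.06 e, is more positive than that at the transition state of path 1, -0.09 e. On the alkyne carbons, the optimised structure of path 2 has a charge of -0.10 e on C6 at the transition state of path 2 and a charge of -0.13 e on C5. The saddle point of path 1 shows a charge of -0.15 e on C5 at the transition state of path 1 and a charge of -0.09 e on C6.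

What of the products? For the two ring compounds, the reaction energy in electronic energy between the separate, relaxed molecules of the two sides at ωB97M-V/def2-TZVP//B3LYP-D3(BJ)/def2-SVP in the gas phase on path 2, -65.6 kcal/mol, and that on path 1, -64.7 kcal/mol, are about the same. The barriers are also available at the level of the geometries, where the barrier in electronic energy above the separated molecules at B3LYP-D3(BJ)/def2-SVP in the gas phase on path 1, 13.1 kcal/mol, is higher than that on path 2, 11.2 kcal/mol.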